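`CCC[C@:3]1(c2ccccc2)[CH2:5][C:1](=O)[O:7]1`

How high is the barrier of this step in two kinds of calculation, and what do I allow for on a next step of the class?

Let us go slowly and take the reacting atoms as drawn. C3 carries a phenyl group and a propyl chain and has no hydrogen; its neighbour C5 is a methylene carbon with two hydrogens and no other group; C1 is a carbonyl carbon, joined to C5 and to the oxygen O7, and O7 links C1 back to C3.

Drawn with its labels, the reaction is `CCC[C@:3]1(c2ccccc2)[CH2:5][C:1](=O)[O:7]1>>CCC[C:3](c1ccccc1)=[O:7].O=[C:1]=[CH2:5]`.

The step drawn here, read from left to right, is a [2+2] cycloreversion of a beta-lactone to a ketene and a carbonyl compound.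

The reactant is one molecule with a ring of four atoms, which run C3, C5, C1, O7 around it. The carbonyl oxygen on C1 stands outside that ring and bears no label. C3 is a stereocentre, with four different neighbours: O7, C5, the phenyl group and the propyl chain.

Now the bonds. Two ring bonds break, C5-C3 and O7-C1, and these lie opposite each other in the ring. The remaining two ring bonds stay in place: C5-C1 rises to a double bond, and so does C3-O7. No bond in the phenyl group or the propyl chain changes.

The ring is gone, and two molecules stand in its place. One is the ketone `CCC[C:3](=[O:7])c1ccccc1`, where C3 now bears O7 as a carbonyl oxygen and is a stereocentre no longer. The other is ketene, `[CH2:5]=[C:1]=O`, where C1 keeps its oxygen and C5 its two hydrogens.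

On geometries from B3LYP-D3(BJ)/def2-SVP throughout: electronic energies in the gas phase, with barriers from the reactant at its lowest located minimum.

At B3LYP-D3(BJ)/def2-SVP this step's barrier is 47.4 kcal/mol, at B3LYP-D3(BJ)/def2-TZVP 45.1 kcal/mol: a move by -2.3 kcal/mol.

For that change the class's median is -2.7 kcal/mol over 161 steps computed alike; eight of ten lie between -3.6 kcal/mol and -2.3 kcal/mol; this step lies at the upper edge of that span.

In eight of ten or more of these steps the class's median, added to the barrier at B3LYP-D3(BJ)/def2-SVP, gave the barrier at B3LYP-D3(BJ)/def2-TZVP to within 0.9 kcal/mol: on a next step of the class computed alike allow for that much.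

On this step itself 47.4 kcal/mol with the median added gives 44.7 kcal/mol, 0.4 kcal/mol from the 45.1 kcal/mol at B3LYP-D3(BJ)/def2-TZVP: within that allowance. This step's barrier is better taken from ωB97M-V/def2-TZVP, which on the same geometries gives 54.5 kcal/mol.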